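`c1(ccc(CC(=O)N)cc1)Nc1n[n:7][c:2]([c:6]2[cH:8]csc21)-[c:4]1[cH:3]ccc[c:1]1[O:5]C`

I begin with the benzene ring hanging from C4. It is bonded through C4-C2 to a pyridazine ring, and that ring carries a fused thiophene. The far side holds an amino link to another benzene ring with an acetamide arm, and I leave that arm alone. Here is the whole molecule: `c1(ccc(CC(=O)N)cc1)Nc1n[n:7][c:2]([c:6]2[cH:8]csc21)-[c:4]1[cH:3]ccc[c:1]1[O:5]C`. I can name the motion at once. What happens here is a rotation about the bond between two aromatic rings, through the plane. Next I check the atoms flanking the bond. Around C4-C2, C3 bears a hydrogen, C1 bears a methoxy group, N7 is bare and C6 belongs to a fused ring. I picture the crossing itself. At the top C1 faces N7 and C3 faces C6. Then I note where my numbers come from. Coordinates and energies stem from a neural network potential, OrbMol v2.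

The forecaster pictured the rings well out of line at the start, with the oxygen on C1 and N7 pushing apart through their lone pairs and H3 crowding H8. Conjugation looked too weak to bring the rings into a common plane, and the forecaster settled on a twist like that of a biaryl with a single ortho group and an extra contact. This crossing seemed the kinder of the pair, as the oxygen met a bare nitrogen and no hydrogen-bearing region, with the methyl turned away from the ring bond. The forecaster judged the H3 to H8 contact mild, as the thiophene ring splays H8 outward. Angle opening at C2 and C4, some ring bending and regained conjugation looked likely to repay much of the cost. On those grounds the forecaster committed to a moderate barrier.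

I open the results with the angle between the rings. The twist about C4-C2 passes from about 70° through 0° at the top to about 65°. The guess for the twist at the start, 53°, lay about 17° too narrow. What does the oxygen meet on the way up? Where C1 passes N7, O5···N7 closes to 2.54 Å at the top. What happens on the other edge? On the edge where C3 faces C6, the closest contact at the top is H3···H8 at 1.69 Å. What does the bond between the rings do? At the top C4-C2 is 1.50 Å; it is 1.49 Å at the outset and 1.49 Å at the finish. And the hinge at C2? The angle C4-C2-C6 is 121° at the outset, 126° at the top and 121° at the finish. I turn to the energies. Barriers count from the starting minimum, in gas-phase electronic energy. The path takes a climb of 12.0 kcal/mol to the saddle point. One initial conformer lies behind the barrier. For the barrier the forecast came to 6.0 kcal/mol, 6.0 kcal/mol too low. The potential imitates ωB97M-V/def2-TZVPD. How do the two ends compare? End minus start is 0.1 kcal/mol, too little to call one the lower. A last note for myself. The passage with C1 facing C6 was not computed.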